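Two molecules stand on the left of `[CH:3]#[N+:1][CH2-:8].C1C[CH:7]=[C:6](C2OCCO2)C1>>C1C[C@@H:7]2[CH:3]=[N:1][CH2:8][C@:6]2(C2OCCO2)C1`. One of them, `[CH:3]#[N+:1][CH2-:8]`, is a chain of three atoms: C3 carries one hydrogen and a triple bond to the positively charged N1, and C8, at the other end, is a methylene carbon with the negative charge. The other, `[CH:7]1=[C:6](C2OCCO2)CCC1`, is a five-membered carbon ring in which C7 and C6 share the double bond. C7 carries a hydrogen. C6 carries a dioxolane ring, attached through the carbon between its two oxygens.

As drawn, from left to right, this step is a 1,3-dipolar cycloaddition of a nitrile ylide to an alkene.

Which bonds does the drawing ask for? C3-C7 and C8-C6 are the two new bonds, and C7-C6 drops to a single bond. Nothing is drawn as breaking, and no hydrogen moves. The product `[CH:3]1=[N:1][CH2:8][C@:6]2(C3OCCO3)CCC[C@H:7]12` has a second five-membered ring, made up of C7, C3, N1, C8 and C6, which shares C7 and C6 with the old carbon ring. In it C3 keeps its hydrogen and has a double bond to N1, and C8 is a methylene group between N1 and C6. C6, the carbon with the dioxolane ring, ends up with four carbon neighbours.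

The saddle point of this step and the minima on both sides were optimised at B3LYP-D3(BJ)/def2-SVP, and every other level here is a single point on those structures. Three questions are open. How high is the barrier at the level of the optimisation? What does each of the other levels give for this saddle point? By how much does each of those barriers differ from the first one?

Unless the sentence names something else, read every energy as electronic energy at B3LYP-D3(BJ)/def2-SVP in the gas phase and every barrier as measured from the separated molecules. On the way to the new ring the two molecules pass a 3.9 kcal/mol barrier above the separated molecules, in electronic energy at B3LYP-D3(BJ)/def2-SVP in the gas phase.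

What do the single points give? With the same basis set and another functional, the step has a 6.5 kcal/mol barrier above the separated molecules, in electronic energy at ωB97X-D/def2-SVP//B3LYP-D3(BJ)/def2-SVP in the gas phase. Another functional with another basis set gives a 7.3 kcal/mol barrier above the separated molecules, in electronic energy at ωB97M-V/def2-TZVP//B3LYP-D3(BJ)/def2-SVP in the gas phase. The third single point, with a third functional and a third basis set, gives a 4.3 kcal/mol barrier above the separated molecules, in electronic energy at M06-2X/6-31G(d)//B3LYP-D3(BJ)/def2-SVP in the gas phase.

What separates the two ends of the step? The level of the optimisation has a reaction energy that comes to -73.5 kcal/mol between the separate, relaxed molecules of the two sides, in electronic energy at B3LYP-D3(BJ)/def2-SVP in the gas phase. In the same order of levels, the next entry is a reaction energy that comes to -82.6 kcal/mol between the separate, relaxed molecules of the two sides, in electronic energy at ωB97X-D/def2-SVP//B3LYP-D3(BJ)/def2-SVP in the gas phase. Then comes a reaction energy that comes to -79.8 kcal/mol between the separate, relaxed molecules of the two sides, in electronic energy at ωB97M-V/def2-TZVP//B3LYP-D3(BJ)/def2-SVP in the gas phase. The third single point closes the series with a reaction energy that comes to -83.2 kcal/mol between the separate, relaxed molecules of the two sides, in electronic energy at M06-2X/6-31G(d)//B3LYP-D3(BJ)/def2-SVP in the gas phase.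

That leaves the distance of each barrier from the one at the level of the optimisation, again in the same order. For the first single point, in electronic energy in the gas phase, the change from B3LYP-D3(BJ)/def2-SVP to ωB97X-D/def2-SVP//B3LYP-D3(BJ)/def2-SVP raises the barrier, counted from the separated molecules, by 2.6 kcal/mol. For the second, in electronic energy in the gas phase, the change from B3LYP-D3(BJ)/def2-SVP to ωB97M-V/def2-TZVP//B3LYP-D3(BJ)/def2-SVP raises the barrier, counted from the separated molecules, by 3.4 kcal/mol. For the third, in electronic energy in the gas phase, the change from B3LYP-D3(BJ)/def2-SVP to M06-2X/6-31G(d)//B3LYP-D3(BJ)/def2-SVP moves the barrier, counted from the separated molecules, by 0.4 kcal/mol: the two values count as about the same.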